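`NN[C:1](CN[N:7]=[CH2:4])=[CH2:6]`

Two bonds have to be made, C6-H4 and C1-N7, and one has to go, C4-H4. The reactant is `NN[C:1](CN[N:7]=[CH2:4])=[CH2:6]`, an open chain. At one end stands the methylene carbon C4, doubly bonded to N7 and carrying H4. At the other end stands C1, doubly bonded to the methylene carbon C6 and bearing a hydrazino group.

The product is `[H]/[C-:4]=[N+:7]1\NC[C:1]1(NN)[CH3:6]`. Here C6 has become a methyl group that holds the former H4. C1 is joined to N7, so a ring of four atoms has closed. C1-C6 drops to a single bond. As drawn, N7 carries a positive formal charge and C4, left with one hydrogen, a negative one.

Three things are open. In which order do the hydrogen shift and the ring closure take place? Where on the way does the transition state lie? How high is the barrier?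

Two conventions come in at this place. For all that is said on how far a bond has come, the bond orders are of Wiberg's kind, in the IAO basis. For the energies, energies are given in electronic energy at B3LYP-D3(BJ)/def2-SVP in the gas phase, unless something else is named, and a barrier is counted from the minimum at the reactant end of the path.

Where does H4 stand near the start, and how far apart are C1 and N7 there? In the calculation, 2% into the stretch of the path in which the bonds change, the electronic energy at B3LYP-D3(BJ)/def2-SVP in the gas phase stands at 50.1 kcal/mol above the minimum at the reactant end of the path; C6-H4 is 1.88 Å long (bond order 0.08), C1-N7 is 2.42 Å long (0.03), C4-H4 is 1.13 Å long (0.86).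

The top of the path is the next thing to locate. The computed path shows that the transition state lies at 17% of the stretch of the path in which the bonds change.

How high is that top? The path's own level gives a 72.6 kcal/mol barrier in electronic energy above the minimum at the reactant end of the path at B3LYP-D3(BJ)/def2-SVP in the gas phase. A single-point energy on the same geometries gives a 75.6 kcal/mol barrier in electronic energy above the minimum at the reactant end of the path at ωB97M-V/def2-TZVP//B3LYP-D3(BJ)/def2-SVP in the gas phase.

Beyond the top, what is left to do? The place to look is the gap between C1 and N7, and beside it the distance of H4 from its old partner C4. At a point in the middle of the way, 51% into the stretch of the path in which the bonds change, the electronic energy at B3LYP-D3(BJ)/def2-SVP in the gas phase stands at 66.3 kcal/mol above the minimum at the reactant end of the path; C6-H4 is 1.13 Å long (bond order 0.84), C1-N7 is 2.18 Å long (0.29), C4-H4 is 2.12 Å long (0.09).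

What of the two bonds to H4, the one given up and the one taken on? According to the computed bond orders, along the path C4-H4 and C6-H4 change together.

That leaves the question of sequence between the hydrogen shift and the ring closure. As for the new bond to hydrogen and the ring bond, along the path C6-H4 changes before C1-N7.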